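Student: Which bonds have to be made and broken in `C[C:3]1=[C:5](c2cccnc2)[N:1](C)[C:4](=[O:6])[C:9]1=O>>C[C:3](/[C:5](c1cccnc1)=[N:1]/C)=[C:9]=O.[C-:4]#[O+:6]`, and what is each molecule?

Tutor: Two bonds break, N1-C4 and C4-C9, and none forms. As drawn, from left to right, this step is a loss of carbon monoxide from a pyrrole-2,3-dione to an imidoylketene.

The reactant `C[C:3]1=[C:5](c2cccnc2)[N:1](C)[C:4](=[O:6])[C:9]1=O` is a five-membered ring of N1, C4, C9, C3 and C5. N1 carries a methyl group and is bonded to C4 and C5. C4 is a carbonyl carbon, double-bonded to O6, and its ring neighbour C9 is a second carbonyl carbon. C3 carries a methyl group and is double-bonded to C5, and C5 carries a pyridine ring, joined through the carbon meta to the pyridine nitrogen.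

With both of its bonds to the ring cut, C4 departs with O6 as carbon monoxide, `[C-:4]#[O+:6]`, drawn with a triple bond, a formal negative charge on C4 and a formal positive charge on O6. What remains is the open chain `C/[N:1]=[C:5](/[C:3](C)=[C:9]=O)c1cccnc1`, running from the methyl group on N1 through C5 and C3 to C9. N1-C5 rises to a double bond. C3-C5 drops to a single bond. C9-C3 rises to a double bond, and C9, still double-bonded to its oxygen, now has a double bond on each side.

All barriers rest on electronic energies from B3LYP-D3(BJ)/def2-SVP; a solvent model enters by single points alone, on the geometries optimised in the gas phase; every barrier is taken from the reactant at its lowest located minimum. In a conductor-like polarizable continuum model of acetonitrile this step's barrier is 55.3 kcal/mol; in the SMD (solvation model based on density) continuum model of acetonitrile it is 57.1 kcal/mol; the shift with the change of model is +1.8 kcal/mol. Taking the 245 counted steps of the class together, eight of ten shifts lie from +1.3 kcal/mol to +1.9 kcal/mol, around a median of +1.6 kcal/mol; this step belongs to those counted and lies within that span. With a further step of the class in view, the estimate of the barrier in the SMD model of acetonitrile is the value in the conductor-like model of acetonitrile plus 1.6 kcal/mol, the margin being 0.3 kcal/mol (so far does the span reach from its median); the margin takes up the spread of the shift: how near a continuum model comes to a real solvent is another matter. This step's barrier by the rule is 55.3 kcal/mol plus 1.6 kcal/mol, which is 56.9 kcal/mol, while the SMD model of acetonitrile gives 57.1 kcal/mol, a distance of 0.2 kcal/mol, inside the margin; the barrier in the conductor-like model of acetonitrile, left as it is, lies 1.8 kcal/mol from the value computed in the SMD model of acetonitrile.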